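Four bonds need attention in `O=C(C(F)(F)F)[C@H:4]1[CH:7]=[CH:9][CH2:6]1>>O=C(C(F)(F)F)/[CH:4]=[CH:7]/[CH:9]=[CH2:6]`: C4-C6, C4-C7, C7-C9 and C9-C6. C4-C6 breaks. C4-C7 rises to a double bond. C9-C6 rises to a double bond. C7-C9 drops to a single bond. No atom comes in and none leaves, so the reactant and the product are isomers.

Start with the reactant as a synthetic chemist draws it. It is a cyclobutene: a four-membered ring of C4, C7, C9 and C6, with its one double bond joining C7 and C9. C6 is the methylene carbon of the ring and carries two hydrogens. C4 carries one hydrogen and the side chain, a ketone carbonyl capped by a trifluoromethyl group. C4 is also the one stereocentre of the molecule.

With C4-C6 lost, the ring is open and the carbons run as a chain: C6, C9, C7, C4, then the carbonyl carbon. C6 ends up as a terminal methylene. The stereocentre at C4 is gone, and C4-C7 is drawn as a trans double bond, with the carbonyl carbon and C9 on opposite sides. Read along the chain, the product is a dienone: the carbonyl, then C4-C7, then C9-C6, with one single bond between each neighbouring pair of double bonds. Counted as drawn, the step trades a ring and one double bond for two double bonds, and the ketone and its trifluoromethyl group pass through unchanged.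

The transition state found for this opening has the ketone carbonyl s-cis to the forming C4-C7 double bond. How high is the barrier to reach it?

No structure was relaxed in a solvent: each number there rests on single points at the gas-phase geometries and is set against the gas phase; energies are electronic, at B3LYP-D3(BJ)/def2-SVP, the barrier counted from the minimum at the reactant end of the path; 0.5 kcal/mol or less counts as about the same. For the opening of this four-membered ring, the calculation gives a barrier of 29.8 kcal/mol in the gas phase. Acetonitrile lowers the barrier by 0.6 kcal/mol in the conductor-like model and raises it by 0.2 kcal/mol in SMD: the second counts as about the same as in the gas phase. Toluene lowers the barrier by 0.3 kcal/mol in the conductor-like model and raises it by 0.3 kcal/mol in SMD: both count as about the same as in the gas phase. In the conductor-like model the barrier comes out about the same in acetonitrile and in toluene: 0.3 kcal/mol apart. By charge is meant the IAO charge. The labelled atoms are C4, the ring carbon bearing the ketone, C7 and C9, the two carbons of the ring double bond, and C6, the ring methylene, and the bonds that change at them are C4-C6, C4-C7, C9-C6 and C7-C9. The labelled atoms bear about as much charge, whatever its sign, at the transition state as at the reactant end of the path. Of every 100 steps computed alike whose labelled atoms bear about as much charge, signs aside, at the transition state, acetonitrile in the conductor-like model lowers the barrier in 48, leaves it about the same in 35 and raises it in 17: this step is one of the 48 with the lower barrier; in SMD acetonitrile leaves this step's barrier about the same.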